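`O=[C:9]([CH:2]=[N+:3]=[N-:8])[CH2:6]Cc1ccc(C(F)(F)F)cc1`

Let us start at C9, the carbonyl carbon. It carries the oxygen and two carbon neighbours. One neighbour is C2, a CH carbon that bears the diazo group, with N3 formally positive and N8 formally negative. The other is C6, a methylene carbon, and one more methylene along from C6 stands a benzene ring with a trifluoromethyl group in the para position.

We write the step out in full: `O=[C:9]([CH:2]=[N+:3]=[N-:8])[CH2:6]Cc1ccc(C(F)(F)F)cc1>>[N:8]#[N:3].O=[C:9]=[CH:2][CH2:6]Cc1ccc(C(F)(F)F)cc1`.

As drawn, from left to right, this step is a Wolff rearrangement.

Reading the two sides against each other, C6-C2 forms, C6-C9 breaks and C2-N3 breaks. C9-C2 rises to a double bond, and N3 and N8 leave as `N#N`. So C6 changes its partner from C9 to C2, and C9 ends doubly bonded to both oxygen and C2.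

How high is the saddle point of this step? And when we say "the barrier", which number do we mean, given that one saddle point can be quoted in several kinds of energy and at several levels of theory?

We need a convention on the board. Barriers are counted from the reactant at its lowest located minimum; unless something else is named they are given in electronic energy, in the gas phase, at ωB97M-V/def2-TZVP//B3LYP-D3(BJ)/def2-SVP. In the calculation, the step has a 33.1 kcal/mol barrier in electronic energy above the reactant at its lowest located minimum at ωB97M-V/def2-TZVP//B3LYP-D3(BJ)/def2-SVP in the gas phase.

Now we walk through the kinds of energy, one at a time, starting from that bare number. Next on the board is a 29.4 kcal/mol barrier in electronic energy with zero-point energy above the reactant at its lowest located minimum at ωB97M-V/def2-TZVP//B3LYP-D3(BJ)/def2-SVP in the gas phase. Then comes a 30.2 kcal/mol barrier in enthalpy above the reactant at its lowest located minimum at ωB97M-V/def2-TZVP//B3LYP-D3(BJ)/def2-SVP in the gas phase. After that we write a 28.0 kcal/mol barrier in free energy (harmonic, 1 atm) above the reactant at its lowest located minimum at ωB97M-V/def2-TZVP//B3LYP-D3(BJ)/def2-SVP in the gas phase. Changing the treatment of the low modes gives a 28.6 kcal/mol barrier in free energy (low modes after Grimme, 1 atm) above the reactant at its lowest located minimum at ωB97M-V/def2-TZVP//B3LYP-D3(BJ)/def2-SVP in the gas phase.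

The standard state is the reference concentration or pressure to which the free energy of a dissolved species is referred. Changing that reference gives a 28.0 kcal/mol barrier in free energy (harmonic, 1 M) above the reactant at its lowest located minimum at ωB97M-V/def2-TZVP//B3LYP-D3(BJ)/def2-SVP in the gas phase and a 28.6 kcal/mol barrier in free energy (low modes after Grimme, 1 M) above the reactant at its lowest located minimum at ωB97M-V/def2-TZVP//B3LYP-D3(BJ)/def2-SVP in the gas phase.

Now the level of theory. Keeping the structures of the saddle point and of the minima on both sides as B3LYP-D3(BJ)/def2-SVP gave them, the barrier in electronic energy above the reactant at its lowest located minimum in the gas phase is 43.6 kcal/mol at B3LYP-D3(BJ)/def2-SVP, 41.3 kcal/mol at B3LYP/6-31G(d), 36.1 kcal/mol at M06-2X/6-311+G(d,p), 44.3 kcal/mol at ωB97X-D/def2-SVP and 33.1 kcal/mol at ωB97M-V/def2-TZVP.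

Each of three levels can also be read against the level that built the geometries. Set against B3LYP-D3(BJ)/def2-SVP, B3LYP/6-31G(d)//B3LYP-D3(BJ)/def2-SVP lowers the barrier, counted from the reactant at its lowest located minimum, by 2.4 kcal/mol, both in electronic energy in the gas phase. On the same terms, set against B3LYP-D3(BJ)/def2-SVP, M06-2X/6-311+G(d,p)//B3LYP-D3(BJ)/def2-SVP lowers the barrier, counted from the reactant at its lowest located minimum, by 7.6 kcal/mol, both in electronic energy in the gas phase. And once more, set against B3LYP-D3(BJ)/def2-SVP, ωB97X-D/def2-SVP//B3LYP-D3(BJ)/def2-SVP moves the barrier, counted from the reactant at its lowest located minimum, by 0.7 kcal/mol, which counts as about the same, both in electronic energy in the gas phase.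

Where does the step lead? The step shows a -32.0 kcal/mol reaction energy in electronic energy between the minima at the two ends of the path at ωB97M-V/def2-TZVP//B3LYP-D3(BJ)/def2-SVP in the gas phase. It also shows a -21.5 kcal/mol reaction energy in electronic energy between the minima at the two ends of the path at B3LYP-D3(BJ)/def2-SVP in the gas phase.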